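Two new bonds have to be made in `CC(C)/[CH:6]=[S+:9]/[O-:2].NC(=O)[CH:7]=[CH2:5]>>CC(C)[C@H:6]1[S:9][O:2][CH2:5][C@@H:7]1C(N)=O`: C6-C7 forms between the two carbons, and O2-C5 forms between the oxygen of the sulfine and the methylene end of the alkene. C6-S9 drops to a single bond, and C7-C5 drops to a single bond. As drawn, no atom loses a neighbour outright. C6 carries the isopropyl group and C7 carries the amide group, and in the product these two carbons are neighbours in a five-membered ring made of C6, S9, O2, C5 and C7. As drawn, from left to right, this step is a 1,3-dipolar cycloaddition of a sulfine (a thiocarbonyl oxide) to an alkene.

At the saddle point the reacting atoms form a ring of five atoms, and the shape there is exo, with the amide carbonyl group s-trans to the reacting C7-C5 double bond. That saddle point and the minima on both sides were optimised at B3LYP-D3(BJ)/def2-SVP, and every other level here is a single point on those geometries. A synthetic chemist has plain questions about this step. How high is the barrier? How far does that number differ from one level to the next? How much energy separates the two sides? What follows is electronic energy at B3LYP-D3(BJ)/def2-SVP in the gas phase wherever nothing else is named, with each barrier counted from the separated molecules.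

Begin with the level that keeps the basis set of the geometry search: set against B3LYP-D3(BJ)/def2-SVP, PBE0-D3(BJ)/def2-SVP//B3LYP-D3(BJ)/def2-SVP moves the barrier, counted from the separated molecules, by 0.4 kcal/mol, which counts as about the same, both in electronic energy in the gas phase. Next comes the level that changes both functional and basis set: set against B3LYP-D3(BJ)/def2-SVP, ωB97M-V/def2-TZVP//B3LYP-D3(BJ)/def2-SVP raises the barrier, counted from the separated molecules, by 11.8 kcal/mol, both in electronic energy in the gas phase. Now the height itself, the figure a chemist writes next to this step: the barrier in electronic energy above the separated molecules in the gas phase, always with the saddle point and the minima on both sides as optimised at B3LYP-D3(BJ)/def2-SVP, comes to 5.2 kcal/mol at B3LYP-D3(BJ)/def2-SVP, 4.7 kcal/mol at PBE0-D3(BJ)/def2-SVP and 17.0 kcal/mol at ωB97M-V/def2-TZVP.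

Then the two sides of the step, with the separated sulfine and alkene on the left and the ring `CC(C)[C@H]1SOC[C@@H]1C(N)=O` on the right. For this step the calculation arrives at a reaction energy in electronic energy between the separate, relaxed molecules of the two sides at B3LYP-D3(BJ)/def2-SVP in the gas phase that comes to -46.4 kcal/mol. Next comes a reaction energy in electronic energy between the separate, relaxed molecules of the two sides at PBE0-D3(BJ)/def2-SVP//B3LYP-D3(BJ)/def2-SVP in the gas phase that comes to -53.6 kcal/mol. The third figure is a reaction energy in electronic energy between the separate, relaxed molecules of the two sides at ωB97M-V/def2-TZVP//B3LYP-D3(BJ)/def2-SVP in the gas phase that comes to -36.4 kcal/mol.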